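The question: which bonds change in the step `C[BH-:1](C)[O+:2]=[CH:3]Cc1ccoc1>>C[B:1](C)[O:2][CH2:3]Cc1ccoc1`, and how high is its barrier?

On the left, B1 carries two methyl groups and H1 and has a formal negative charge. Its neighbour O2 has a formal positive charge and is joined to B1 by a single bond and to C3 by a double bond. C3 carries one hydrogen of its own and a methylene group, and that methylene group links C3 to a carbon of a furan ring. This ring has five members, one of them oxygen, and the carbon that bears the side chain is separated from the ring oxygen by one further ring carbon.

As drawn, from left to right, this step is a hydride shift from boron to carbon in the Lewis adduct of a borane and a carbonyl compound.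

The hydrogen in question is H1, which starts on B1 and ends on C3, two atoms linked through O2. The B1-H1 bond breaks and the new H1-C3 bond forms in the same step. C3-O2 drops to a single bond. B1-O2 is drawn as a single bond on both sides of the arrow. The methyl groups, the methylene group and the furan ring keep all their drawn bonds. The left side has one positive and one negative formal charge, and the right side has none. In the product `C[B:1](C)[O:2][CH2:3]Cc1ccoc1`, C3 is a methylene carbon bearing the former H1 and its own hydrogen beside O2 and the side chain. B1 has three neighbours, the two methyl carbons and O2, and bears no hydrogen.

Electronic energies in the gas phase, barriers from the reactant at its lowest located minimum; both levels on geometries from B3LYP-D3(BJ)/def2-SVP. Between B3LYP/def2-SVP and B3LYP-D3(BJ)/def2-SVP this step's barrier moves by -1.0 kcal/mol: from 12.6 kcal/mol to 11.6 kcal/mol. Among the 120 steps of its class computed alike the median move is -1.0 kcal/mol; between -1.9 kcal/mol and -0.5 kcal/mol lie eight of ten: this step lies inside that span. In eight of ten or more of these steps the class's median, added to the barrier at B3LYP/def2-SVP, gave the barrier at B3LYP-D3(BJ)/def2-SVP to within 0.9 kcal/mol: on a next step of the class computed alike allow for that much. For this step the sum is 11.6 kcal/mol and the barrier at B3LYP-D3(BJ)/def2-SVP 11.6 kcal/mol: 0.0 kcal/mol apart, within the allowance; without the median added the miss is 1.0 kcal/mol; this step is one of the 120 steps counted.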